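On the labelled drawing `c1c(ccc(c1)CCC(=O)c1c(O)cc(cc1O[C@@H]1O[C@H:1]([C@H:8]([O:7][C:4](=[O:2])C)C(=O)[C@H]1O)CO)OC)O>>c1cc(CCC(c2c(O[C@H]3[C@@H](C(=O)[CH:8]=[C:1](O3)CO)O)cc(OC)cc2O)=O)ccc1O.[C:4](C)([OH:2])=[O:7]` one bond has to be made, O2-H1, and two have to be broken, C8-O7 and C1-H1. This is a loss of acetic acid from an acetate.

Reading this as someone who has to make the compound, I look at what sits around those atoms. The reactant holds a six-membered ring with one oxygen in it and a ketone on it. C1 bears the ring oxygen, a hydroxymethyl group and H1. Its neighbour C8 bears the acetate through O7 and is also bonded to the ketone carbon. The acetate's other oxygen, O2, is the carbonyl oxygen on C4, and it is the atom that takes up H1. In the ring of the product C1-C8 becomes double, and that double bond stands next to the ketone. In the acetic acid, C4-O2 drops to a single bond and O7-C4 rises to a double bond. The two oxygens on C4 swap roles.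

What lengths do the three named bonds have at the transition state, compared with the structures on either side? In the reactant the calculation returns C8-O7 measuring 1.42 Å at the reactant end and C1-H1 at 1.10 Å in the path's first minimum. The acetic acid has an O2-H1 distance of 0.99 Å at the path's end. The saddle point shows lengths of 1.35 Å for O2-H1 and 2.00 Å for C8-O7 and 1.30 Å for C1-H1 at the saddle point.

What bonding do those lengths carry? For that, GFN2-xTB supplied the Wiberg bond orders. The optimised structure shows O2-H1 with a bond order of 0.34 in the transition structure, C8-O7 with a bond order of 0.32 and C1-H1 with a bond order of 0.44. And what of the two carbon-oxygen bonds on C4, and of the ring bond that gains double-bond character? The acetate unit has C4-O2 with a bond order of 1.43 and O7-C4 with a bond order of 1.45, and the ring has C1-C8 with a bond order of 1.31.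

How high does the barrier lie, and where do the products stand against the reactant? The origin of both geometries and energies is a neural network potential named OrbMol v2. The potential imitates ωB97M-V in def2-TZVPD. A small network taught on related steps at the potential's target DFT level corrected each electronic energy. For the energies, gas-phase free energy (298 K, 1 atm, low modes treated after Grimme) is meant, measured from the minimum at the start of the path. In the calculation the step needs a 52.2 kcal/mol barrier. The computed balance of the step is a -7.3 kcal/mol reaction energy between the two end minima, with the products still together as one complex. The barrier belongs to one initial conformer. A hydrogen bond that is not drawn joins the former H1 to a hydroxyl oxygen at the end. The correction enters the electronic energy only, and the thermal terms are the potential's own.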